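In `C/[C:7](C1OCCO1)=[S+:3]\[O-:9].C[CH:4]=[CH2:8]>>C[C@@:7]1(C2OCCO2)[S:3][O:9][C@@H:4](C)[CH2:8]1`, C7 carries a methyl group and a dioxolane ring and stands double-bonded to S3, which bears a formal positive charge and holds O9 with a formal negative charge. On the alkene, C4 carries the methyl group and C8 is the methylene end.

The step drawn here, read from left to right, is a 1,3-dipolar cycloaddition of a sulfine (a thiocarbonyl oxide) to an alkene.

Which bonds change? C7-C8 forms and O9-C4 forms, and the new ring holds C7, C8, C4, O9 and S3. C7-S3 drops to a single bond, and C8-C4 drops to a single bond. C7 becomes a quaternary centre.

How high should the climb be? The forecaster judged propene an unactivated alkene and the sulfine a moderately reactive dipole. The two groups on C7 should push the barrier upward, and the missing activation on propene should do the same.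

What should the step release? The forecaster reasoned that trading a pi bond and the dipole for two sigma bonds would release energy, and that the weak sulfur-oxygen single bond would temper the gain. The new quaternary centre at C7 should temper it as well.

What does the saddle point cost? Energies are given in electronic energy at ωB97M-V/def2-TZVP//B3LYP-D3(BJ)/def2-SVP in the gas phase, unless something else is named, and a barrier is counted from the separated molecules. The calculation finds a barrier of 21.9 kcal/mol in electronic energy above the separated molecules at ωB97M-V/def2-TZVP//B3LYP-D3(BJ)/def2-SVP in the gas phase. The blind forecast of 16.5 kcal/mol for the barrier in electronic energy above the separated molecules at ωB97M-V/def2-TZVP//B3LYP-D3(BJ)/def2-SVP in the gas phase lies 5.4 kcal/mol under the calculated value.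

What happens with the kind of energy? Zero-point energy is the energy of vibration that a molecule keeps even at absolute zero. With it included, the saddle point stands at a barrier of 23.5 kcal/mol in electronic energy with zero-point energy above the separated molecules at ωB97M-V/def2-TZVP//B3LYP-D3(BJ)/def2-SVP in the gas phase. Enthalpy brings a barrier of 22.7 kcal/mol in enthalpy above the separated molecules at ωB97M-V/def2-TZVP//B3LYP-D3(BJ)/def2-SVP in the gas phase. The free-energy count brings a barrier of 36.7 kcal/mol in free energy (harmonic, 1 atm) above the separated molecules at ωB97M-V/def2-TZVP//B3LYP-D3(BJ)/def2-SVP in the gas phase. Treating the low modes after Grimme gives a barrier of 36.9 kcal/mol in free energy (low modes after Grimme, 1 atm) above the separated molecules at ωB97M-V/def2-TZVP//B3LYP-D3(BJ)/def2-SVP in the gas phase. The standard state comes next, with a barrier of 34.8 kcal/mol in free energy (harmonic, 1 M) above the separated molecules at ωB97M-V/def2-TZVP//B3LYP-D3(BJ)/def2-SVP in the gas phase. With the low modes treated the same way, the count ends at a barrier of 35.0 kcal/mol in free energy (low modes after Grimme, 1 M) above the separated molecules at ωB97M-V/def2-TZVP//B3LYP-D3(BJ)/def2-SVP in the gas phase.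

From where is the climb counted? The two partners also form a complex at the reactant end of the path. Starting from there, the same saddle point has a barrier of 26.7 kcal/mol in electronic energy above the complex of the two partners at ωB97M-V/def2-TZVP//B3LYP-D3(BJ)/def2-SVP in the gas phase. The same zero carries a barrier of 29.4 kcal/mol in free energy (low modes after Grimme, 1 M) above the complex of the two partners at ωB97M-V/def2-TZVP//B3LYP-D3(BJ)/def2-SVP in the gas phase. Counted from the complex of the two partners the barrier in electronic energy at B3LYP-D3(BJ)/def2-SVP in the gas phase is 7.4 kcal/mol higher than counted from the separated molecules. One caution: in a basis of this size each partner borrows the other's basis functions once the two are close, which lowers the complex and the transition state by a few kcal/mol against the separated molecules (basis-set superposition).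

Where does the step lead? The step shows a -39.1 kcal/mol reaction energy in electronic energy between the separate, relaxed molecules of the two sides at ωB97M-V/def2-TZVP//B3LYP-D3(BJ)/def2-SVP in the gas phase. The blind forecast of -27.0 kcal/mol for the reaction energy in electronic energy between the separate, relaxed molecules of the two sides at ωB97M-V/def2-TZVP//B3LYP-D3(BJ)/def2-SVP in the gas phase lies 12.1 kcal/mol over the calculated value. The path shows a -33.6 kcal/mol reaction energy in electronic energy between the minima at the two ends of the path at ωB97M-V/def2-TZVP//B3LYP-D3(BJ)/def2-SVP in the gas phase. The same path shows a -38.5 kcal/mol reaction energy in electronic energy between the minima at the two ends of the path at B3LYP-D3(BJ)/def2-SVP in the gas phase.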